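Question: in this reaction, which bonds change between which atoms, and how far does the computed barrier of the step depend on the method of calculation?

In `CO[C:5](OC)=[C:9]=O.C[C:7]#[CH:3]>>CO[C:5]1(OC)[C:9](=O)[CH:3]=[C:7]1C`, two methoxy groups sit on C5 and a methyl group sits on C7, while C3 carries a hydrogen and C9 carries the oxygen of the ketene. The step drawn here, read from left to right, is a [2+2] cycloaddition of a ketene with an alkyne to a cyclobutenone.

The ketene, `CO[C:5](=[C:9]=O)OC`, is dimethoxyketene. C5 is joined by a double bond to C9, and C9 is joined by a second double bond to its oxygen. C5 bears both methoxy groups and no hydrogen, and C9 bears nothing beyond C5 and the oxygen. The alkyne, `[CH:3]#[C:7]C`, is propyne: a triple bond joins C7, which bears the methyl group, to C3, the terminal carbon with its hydrogen.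

Two bonds form. C5-C7 joins the methoxy-bearing carbon of the ketene to the methyl-bearing carbon of the alkyne, and C9-C3 joins the carbonyl carbon of the ketene to the hydrogen-bearing carbon of the alkyne. In the same step C5-C9 drops to a single bond, and C3-C7 goes from a triple bond to a double bond. The carbon-oxygen double bond at C9 stays as drawn.

The product, `CO[C:5]1(OC)[C:9](=O)[CH:3]=[C:7]1C`, has one new ring of four carbons. In that ring C5 is a saturated carbon with its two methoxy groups, C9 is a ketone carbon, and C3 and C7 are the alkene carbons with their hydrogen and methyl group.

Both barriers are electronic energies in the gas phase, counted from the separated molecules, on geometries from B3LYP-D3(BJ)/def2-SVP. Between M06-2X/def2-TZVP and ωB97M-V/def2-TZVP this step's barrier moves by +0.6 kcal/mol: from 12.4 kcal/mol to 13.0 kcal/mol. Of its class 65 steps are computed alike: for them that move has a median of -0.9 kcal/mol, and eight of ten lie between -1.5 kcal/mol and 0.0 kcal/mol: this step lies over the upper end of that span. For a next step of this class computed alike: add the class's median to the barrier at M06-2X/def2-TZVP and allow for 0.9 kcal/mol: in eight of ten or more of these steps the sum lay that near the barrier at ωB97M-V/def2-TZVP. This step's own sum, 11.5 kcal/mol, misses its barrier at ωB97M-V/def2-TZVP by 1.5 kcal/mol: more than the allowance; without the median added the miss is 0.6 kcal/mol; this step is itself among the 65 steps counted.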